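`[Ni:5]([CH2:4][CH2:1]c1c(Cl)cc2c(nn(Cc3ccc(OC)cc3)n2)c1)(<-[P:6](C)(C)C)[Cl:3]`

The organic partner is a substituted ethyl chain held on nickel through its end carbon. C4 is bonded to Ni5, and the neighbouring C1 carries the aryl group, a benzotriazole with a chlorine on its benzene ring and a para-methoxybenzyl group on the middle nitrogen of the triazole ring. Here is the step, drawn from the alkyl complex to the alkene complex: `[Ni:5]([CH2:4][CH2:1]c1c(Cl)cc2c(nn(Cc3ccc(OC)cc3)n2)c1)(<-[P:6](C)(C)C)[Cl:3]>>[NiH:5]<-1([Cl:3])(<-[CH2:4]=[CH:1]1c1cc2nn(Cc3ccc(cc3)OC)nc2cc1Cl)<-[P:6](C)(C)C`.

What happens here is a beta-hydride elimination at nickel. For us the heterocycle is a passenger: the aryl group stays on C1, and the chlorine and the benzyl arm stay where they are drawn. The structures and energies were produced by OrbMol v2, which is a neural network potential. If you are used to reading the groups around a scaffold, read the metal the same way. At the start Ni5 carries trimethylphosphine and chloride. Now the atoms that move. As the drawing has it, Ni5-H1 forms, and C1-H1 breaks; C1 joins Ni5 as part of the bound alkene.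

The drawing leaves several things open. Does the metal already hold H1 and C1 before the step begins? Which ligand stands across the metal from which, at either end of the step? Which spin state does the complex carry? How far along is the transfer of H1 in the transition structure? What happens to the chain and to the other ligands on the way? And how much weight can the barrier carry?

Take the shape first. At the start H1 and C1 are held by Ni5 in an agostic contact, which the drawing omits. At the start Ni5-C1 is 2.10 Å, and C1-H1 is 1.24 Å at the start. At the start C4 stands across Ni5 from P6, at the end the former H1 from Cl3, and no rearranged form was computed. Now follow the hydrogen. At the start Ni5-H1 is 1.59 Å, at the transition state 1.44 Å, at the end 1.44 Å. The saddle-point length of C1-H1 is left out, as the method fixes it less well. The chain carbons come next. Ni5-C4 goes from 1.89 Å at the start to 2.00 Å at the transition state. C4-C1 runs from 1.46 Å at the start to 1.40 Å in the transition state and to 1.36 Å at the end. The remaining ligands on the metal complete the picture. At the start Ni5-P6 is 2.23 Å, at the transition state 2.18 Å, at the end 2.13 Å. Ni5-Cl3 measures 2.21 Å in the transition state, against 2.17 Å at the start and 2.24 Å at the end.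

Then the energies. OrbMol v2 aims to copy ωB97M-V/def2-TZVPD; a small network taught at that level on similar steps corrected its electronic energies. The complex was taken as a singlet throughout. Gas-phase electronic energy is meant, counted from the first minimum. This step carries a barrier that comes to 3.0 kcal/mol. The path was traced from one initial conformer. The end lies at 0.0 kcal/mol against the start, which counts as level. Keep two cautions beside these energies when you quote them. In one direction, forward or back, the barrier lies near the error of the method. Zero-point energy is missing from the electronic energies, while a hydrogen moves in this step.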